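The groups on the reacting atoms can be read from the drawing: `COC(=O)[C@:5]12[C@@H](CC#N)C[C@H:6]([CH:7]=[CH:9]1)[O:4][C:1]2=O>>COC(=O)[C:5]1=[CH:9][CH:7]=[CH:6]C[C@@H]1CC#N.O=[C:1]=[O:4]`. The step drawn here, read from left to right, is a retro-Diels-Alder loss of carbon dioxide from the bicyclic adduct of a 2-pyrone and an alkene. In the reactant `COC(=O)[C@@:5]12[CH:9]=[CH:7][C@@H:6](C[C@@H]1CC#N)[O:4][C:1]2=O`, C5 is a quaternary bridgehead carbon. It bears the methyl ester group, the lactone carbonyl carbon C1, the alkene carbon C9 and a ring carbon that carries a cyanomethyl group. C6 is the other bridgehead: it bears one hydrogen, the lactone oxygen O4, the alkene carbon C7 and a ring methylene group. Three two-atom bridges join C5 and C6: C1 with O4, C9 with C7, and the methylene carbon with the carbon that holds the cyanomethyl group. Each pair of bridges makes a six-membered ring. The lactone bridge is the part that leaves. C5-C1 breaks and C6-O4 breaks, the two bonds that tie C1 and O4 to the bridgeheads. O4-C1 rises to a double bond, and C1 and O4 depart as carbon dioxide, `O=C=O`. In the remaining ring, C9-C7 drops to a single bond, while C5-C9 and C7-C6 each rise to a double bond. The product `COC(=O)[C:5]1=[CH:9][CH:7]=[CH:6]C[C@@H]1CC#N` is a single six-membered carbon ring holding both new double bonds. C5 now bears the methyl ester group on a double-bond carbon, and C6 is an alkene carbon with one hydrogen. Both barriers are electronic energies in the gas phase, counted from the reactant at its lowest located minimum, on geometries from B3LYP-D3(BJ)/def2-SVP. At M06-2X/def2-TZVP this step's barrier is 35.6 kcal/mol, at ωB97M-V/def2-TZVP 35.3 kcal/mol: a move by -0.3 kcal/mol. Its class, 244 steps computed alike, has a median of -0.5 kcal/mol for that change, with eight of ten from -0.7 kcal/mol to -0.2 kcal/mol: this step lies inside that span. The barrier at ωB97M-V/def2-TZVP of a next step computed alike is estimated by its barrier at M06-2X/def2-TZVP with the class's median added, give or take 0.3 kcal/mol: it held in eight of ten or more of these steps. This step's own barriers, 35.6 kcal/mol at M06-2X/def2-TZVP and 35.3 kcal/mol at ωB97M-V/def2-TZVP, differ by 0.3 kcal/mol; once the median is added the distance is 0.2 kcal/mol (the sum: 35.1 kcal/mol): within the allowance. This step is itself among the 244 steps counted.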